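In `O=[CH:5][NH:4][NH2:3]>>O=[CH2:5].[H]/[N:3]=[N:4]/[H]`, C5-H3 forms, while N3-H3 and N4-C5 break. In the same step N4-N3 rises to a double bond. That makes one new bond and two broken ones, and the two nitrogens leave as a unit, each keeping one hydrogen.

The reactant is a short chain. N3 stands at the open end and carries two hydrogens, one of them H3. N4 carries one hydrogen and stands between N3 and C5. C5 carries its own hydrogen and a doubly bonded oxygen, and that carbon-oxygen double bond stands on both sides of the arrow. H3 has to travel from N3 to C5, across N4. What does its path look like, and does the chain come apart at C5 in the same motion?

At the transition state the reacting atoms H3, N3, N4 and C5 make a ring of four atoms. How long are the forming and breaking bonds there? The optimised structure has 1.30 Å for C5-H3 and 1.66 Å for N3-H3 and 1.61 Å for N4-C5 at the transition state. The two ends of the path have an N3-H3 distance of 1.02 Å and an N4-C5 distance of 1.36 Å at the reactant end of the path, and a C5-H3 distance of 1.12 Å at the product end of the path.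

How far has each bond come from its start? The charges are IAO charges and the bond orders are of Wiberg's kind, in the IAO basis. The saddle point has C5-H3 with a bond order of 0.58 at the transition state, N3-H3 with a bond order of 0.25 and N4-C5 with a bond order of 0.73. Between the two nitrogens stands N4-N3 with a bond order of 1.35. As for progress, C5-H3 has made 64% of its change in bond order, N3-H3 has made 73% of its change in bond order, and N4-C5 has made 45% of its change in bond order.

Where between reactant and product does this structure lie? The three forming and breaking bonds have made 61% of their change in bond order on average, and the saddle point is late.

Does the path pause anywhere on the way? The path has a single stage, and along the path N3-H3 and C5-H3 change together.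

Which atoms carry the motion through the saddle point? The calculation finds a single imaginary frequency of 1218i cm-1. N3-H3 makes up 57% of the stretching of the three forming and breaking bonds in the imaginary mode, C5-H3 makes up 39% of the stretching of the three forming and breaking bonds in the imaginary mode, and N4-C5 makes up 3% of the stretching of the three forming and breaking bonds in the imaginary mode.

In what state does H3 cross the gap between N3 and C5? The computed charges place a charge of 0.25 e on H3 at the reactant end of the path and a charge of 0.05 e on H3 at the transition state. Its neighbour N3 shows a charge of -0.45 e on N3 at the reactant end of the path and a charge of -0.25 e on N3 at the transition state.

How high is the climb, and where does the step end? For the energies, what follows is electronic energy at B3LYP-D3(BJ)/def2-SVP in the gas phase wherever nothing else is named, with each barrier counted from the minimum at the reactant end of the path. The step has a barrier of 97.4 kcal/mol in electronic energy above the minimum at the reactant end of the path at B3LYP-D3(BJ)/def2-SVP in the gas phase. It closes with a 41.5 kcal/mol reaction energy in electronic energy between the minima at the two ends of the path at B3LYP-D3(BJ)/def2-SVP in the gas phase.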